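Read from the left of `C[C:2]1=[CH:3][C:5](=O)[C@@:1]1(C)CC#N>>C/[C:2]([CH:3]=[C:5]=O)=[C:1](\C)CC#N`, the atoms that take part are four carbons of one ring and each carries something of its own. C1 is a quaternary centre: it bears a methyl group and a cyanomethyl arm, a methylene that holds the cyano group, and its two ring neighbours are C2 and C5. C2 bears a methyl group and is joined to C3 by the double bond of the ring. C3 bears a single hydrogen. C5 bears the carbonyl oxygen and sits between C3 and C1. The reactant `CC1=CC(=O)[C@@]1(C)CC#N` is thus a four-membered ring with a ketone in it, while the product `C/C(C=C=O)=C(\C)CC#N` is an open chain with no ring at all.

As drawn, from left to right, this step is an electrocyclic ring opening of a cyclobutenone to a vinylketene.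

The account of the step can be read bond by bond from the labels. C5-C1 breaks, and this is the one connection between ring atoms that is lost. No new bond forms between atoms that were apart in the reactant; the three remaining changes all lie along the chain of atoms that stay linked. C5-C3 rises to a double bond, and C5, now bonded to C3 and to its oxygen by double bonds, is the central carbon of the ketene unit. C2-C1 rises to a double bond, which gives the alkene of the product. C3-C2 drops to a single bond, and it is this link that joins the ketene unit to the alkene.

The groups stay where they were drawn. C1 keeps its methyl group and its cyanomethyl arm, and C2 keeps its methyl group, so both ends of the new alkene are fully substituted carbons. C3 keeps its hydrogen. The cyano group stands one methylene away from C1, and its own bonds are untouched in the drawn change. C1 is a stereocentre in the reactant as drawn; in the product it is a doubly bonded carbon, and the chain carries a defined alkene geometry at C2-C1 in its place.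

At B3LYP-D3(BJ)/def2-SVP in the gas phase: electronic energies, counted from the minimum at the reactant end of the path; a bond's progress is the share made of its change in Wiberg bond order between the path's two ends.

The barrier comes to 29.1 kcal/mol, the reaction energy to +3.8 kcal/mol.

The saddle point has C5-C1 at 2.15 Å (bond order 0.38).

At the saddle point the breaking bond has come 60% of its way; its class, 632 steps computed alike, has a median of 59%, with eight of ten from 56% to 63%: this step lies inside that span.

Of these steps the half with a reaction energy of -1.5 kcal/mol or under has its saddle points at a median of 58%, the other half at 60%: in this class the bonds have come less far at the saddle points of the steps with the lower reaction energies; this step is of the half with the higher reaction energies.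

Beside two other classes computed alike, from the most downhill on, each with its median reaction energy and the median of how far the bonds have come at its saddle points: 67 steps of the kind a diimide reduction of an alkyne: -89.5 kcal/mol, 15%; 43 steps of the kind a 4 pi electrocyclic ring closure of a pentadienyl cation: -19.5 kcal/mol, 29%; this step's own class, 632 steps: -1.5 kcal/mol, 59%.

On a next step of this step's class allow for 4 points to either side of the class's median: eight of ten or more of its steps lie within that; less far the lower that next step's reaction energy.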